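Begin at the reactant end of the path, before any bond has started to change. Here is the step as drawn, with the reacting atoms labelled: `C[C@@:1]1(c2ccncc2)[CH:6]=[CH:7][O:2]1>>C/[C:1](c1ccncc1)=[CH:6]/[CH:7]=[O:2]`. What do you have on the left? The plain structure of the reactant is `C[C@@]1(c2ccncc2)C=CO1`, and it contains a four-membered ring. The step drawn here, read from left to right, is a four-electron ring opening of a 2H-oxete.

Now take that ring apart, atom by atom. Which atoms make it up? You walk from C1 to O2, from O2 to C7, from C7 to C6, and from C6 back to C1. That gives you one ring oxygen, O2, and three ring carbons. C6 and C7 are joined by the double bond of the ring, and each of them carries one hydrogen. O2 has its two ring bonds and nothing else. C1 is the saturated ring carbon, and as drawn it is a stereocentre.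

What does this step bear at the reacting atoms? Look at C1: besides O2 and C6, it holds a methyl group and a pyridine ring, attached through the carbon opposite the pyridine nitrogen. Both substituents sit on C1. Its neighbour C6 and the next carbon, C7, bear hydrogen alone. The pyridine nitrogen stands outside the set of labelled atoms.

And what do you have on the right? The product is `C/[C:1](=[CH:6]/[CH:7]=[O:2])c1ccncc1`, an open-chain unsaturated aldehyde. C7 is now the aldehyde carbon, with its hydrogen and its double bond to O2. C1 still carries the methyl group and the pyridine ring, but it has lost its stereocentre.

Which bonds change on the way across? Compare the two drawings bond by bond. O2-C1 breaks, and that is the one bond lost. No new bond forms between atoms that were apart, no hydrogen moves, and no atom enters or leaves. The other three changes are changes of order. O2-C7 rises to a double bond. C6-C1 rises to a double bond. C7-C6 drops to a single bond. So the four ring atoms end up in an open chain, running from C1 through C6 and C7 to O2, with a double bond at each end.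

How far a bond has come means the share that it has made of its change in Wiberg bond order between the path's two ends; energies are electronic, at B3LYP-D3(BJ)/def2-SVP, in the gas phase, counted from the minimum at the reactant end of the path. 22.7 kcal/mol up to the saddle point, -25.6 kcal/mol from end to end of the path. The saddle point in numbers: O2-C1 2.06 Å (bond order 0.43). The breaking bond has come 57% of its way at the saddle point; the 209 steps of its class computed alike show a median of 48%, eight of ten between 45% and 57%: this step lies at the upper edge of that span, within a point of its end. These steps split at their median reaction energy, -27.6 kcal/mol: the more downhill half has its saddle points at a median of 48%, the other half at 50%: 2 points apart, the more downhill half the less far along, but step by step the tie is weak (a correlation of +0.23 between reaction energy and progress; under +0.50): in this class the two halves do not part clearly; this step is of the less downhill half. Its class beside two others computed alike, in the order of their median reaction energies; each gives that median and the median of how far the bonds have come at the saddle points: 1,461 steps of the kind a 1,3-dipolar cycloaddition of a nitrile oxide to an alkene: -34.6 kcal/mol, 26%; this step's own class, 209 steps: -27.6 kcal/mol, 48%; 508 steps of the kind a [1,5]-sigmatropic hydrogen shift: -3.4 kcal/mol, 49%. Eight of ten or more of the steps of this step's class keep within 9 points of its median; allow for as much on a next step of the class. At the more reliable ωB97M-V/def2-TZVP the median reaction energy for the 1,3-dipolar cycloaddition of a nitrile oxide to an alkene would be about -45 kcal/mol in place of -34.6 kcal/mol.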